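`C/[CH:1]=[CH:3]/[CH2:4][B-:2](F)(F)[N+:5](C1OCCO1)=[CH2:8]`

The bond to make is C1-C8 and the bond to break is C4-B2, in the reaction `C/[CH:1]=[CH:3]/[CH2:4][B-:2](F)(F)[N+:5](C1OCCO1)=[CH2:8]>>C[C@@H:1]([CH2:8][N:5](C1OCCO1)[B:2](F)F)[CH:3]=[CH2:4]`.

As drawn, from left to right, this step is a transfer of the allyl group from boron to the imine carbon within the adduct of an allylborane with an imine, over a ring of six, giving an aminoborane.

What is the reactant? It is a single molecule, `[CH2:8]=[N+:5](C1OCCO1)[B-:2](F)(F)[CH2:4]/[CH:3]=[CH:1]/C`, with N5-B2 joining formally negative B2 to formally positive N5. B2 carries two fluorines and the methylene carbon C4. N5 is doubly bonded to the methylene carbon C8 and also carries a ring carbon, which lies between the two oxygens of a saturated ring of five atoms.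

What stands at the other reacting atoms? C4 is bonded to C3, and C3 is doubly bonded to C1. C1 carries a methyl group, trans to C4 across that double bond.

What is the product? It is `[CH2:4]=[CH:3][C@@H:1](C)[CH2:8][N:5]([B:2](F)F)C1OCCO1`, in which all atoms are formally neutral. B2 is three-coordinate. C1 carries a hydrogen, the methyl group, C3 and C8, and is a stereocentre.

Which other drawn bonds change? C1-C3 drops to a single bond, C3-C4 rises to a double bond, and N5-C8 drops to a single bond.

Barriers are told in electronic energy, at B3LYP-D3(BJ)/def2-SVP; no structure was relaxed in a solvent model: each such model acts on the gas-phase geometries as they are; each barrier stands above the reactant at its lowest located minimum.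

This step has a barrier of 3.9 kcal/mol in the gas phase and one of 4.4 kcal/mol in a conductor-like polarizable continuum model of toluene: the change of medium shifts the barrier by +0.5 kcal/mol.

With 81 steps of this class counted, the same change of medium shifts the barrier by +1.2 kcal/mol in the median, and by +0.5 kcal/mol to +1.8 kcal/mol in eight of ten; this step, itself counted, lies at the lower edge of that span.

Turning to a further step of this class, to get the barrier in the conductor-like model of toluene, add 1.2 kcal/mol to the one in the gas phase; the margin that goes with the estimate is 0.7 kcal/mol, the span's greatest distance from the median; what the margin covers is the shift's spread among the counted steps, not a model's error; more than half of the median shift is margin here (0.7 kcal/mol of 1.2 kcal/mol): the direction carries to a further step, the size much less so.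

With this step's own numbers the rule reads 3.9 kcal/mol plus 1.2 kcal/mol, or 5.1 kcal/mol; the calculation in the conductor-like model of toluene gives 4.4 kcal/mol; the two lie 0.7 kcal/mol apart, inside the margin; with nothing added the gap would be 0.5 kcal/mol: on this step the rule does worse than leaving the barrier as it is.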